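Let me look at what is drawn. `COC(=O)C[N-:3]/[N+:8](C)=[N:9]/C.FC(F)(F)[C:1]#[CH:6]>>COC(=O)C[N:3]1[N:8](C)[N:9](C)[CH:6]=[C:1]1C(F)(F)F`

I start on the left. N3 carries the negative formal charge and bears a methylene group, which leads on to the ester group. N8, its neighbour, carries the positive formal charge and a methyl group. N9 is double-bonded to N8 and bears a methyl group of its own. I turn to the alkyne. C1 bears the trifluoromethyl group, and C6 bears one hydrogen.

Now the bonds. N9-C6 forms and N3-C1 forms. So a five-membered ring closes from N3, N8, N9, C6 and C1. N9-N8 drops to a single bond. C6-C1 is triple on the left and double on the right. The product carries no formal charges. The step drawn here, read from left to right, is a 1,3-dipolar cycloaddition of an azimine to an alkyne.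

At the saddle point the reacting atoms form a ring of five atoms. That saddle point and the minima on both sides were optimised at B3LYP-D3(BJ)/def2-SVP. Every other level here is a single point on those geometries. So I have three questions. How high is the barrier? What does each level give for this one saddle point? How far does each number stand from the one at the geometry's own level?

The level is B3LYP-D3(BJ)/def2-SVP in the gas phase and the energies are given in electronic energy, unless something else is named; a barrier is counted from the separated molecules.

I begin where the geometries were found, and the calculation has a barrier of 14.1 kcal/mol in electronic energy above the separated molecules at B3LYP-D3(BJ)/def2-SVP in the gas phase. Now the single points, taken name by name. I write down a barrier of 22.8 kcal/mol in electronic energy above the separated molecules at B3LYP/def2-SVP//B3LYP-D3(BJ)/def2-SVP in the gas phase. Beside it stands a barrier of 13.8 kcal/mol in electronic energy above the separated molecules at PBE0-D3(BJ)/def2-SVP//B3LYP-D3(BJ)/def2-SVP in the gas phase. Next comes a barrier of 18.3 kcal/mol in electronic energy above the separated molecules at M06-2X/6-311+G(d,p)//B3LYP-D3(BJ)/def2-SVP in the gas phase. I note a barrier of 18.0 kcal/mol in electronic energy above the separated molecules at ωB97X-D/def2-SVP//B3LYP-D3(BJ)/def2-SVP in the gas phase. The list closes with a barrier of 21.2 kcal/mol in electronic energy above the separated molecules at ωB97X-D/6-311+G(d,p)//B3LYP-D3(BJ)/def2-SVP in the gas phase.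

What about the two ends of the step? How much energy separates them? The geometry's own level yields a reaction energy of -62.7 kcal/mol in electronic energy between the separate, relaxed molecules of the two sides at B3LYP-D3(BJ)/def2-SVP in the gas phase. I keep the same sequence and write down a reaction energy of -54.8 kcal/mol in electronic energy between the separate, relaxed molecules of the two sides at B3LYP/def2-SVP//B3LYP-D3(BJ)/def2-SVP in the gas phase. Beside it stands a reaction energy of -70.3 kcal/mol in electronic energy between the separate, relaxed molecules of the two sides at PBE0-D3(BJ)/def2-SVP//B3LYP-D3(BJ)/def2-SVP in the gas phase. Next comes a reaction energy of -60.5 kcal/mol in electronic energy between the separate, relaxed molecules of the two sides at M06-2X/6-311+G(d,p)//B3LYP-D3(BJ)/def2-SVP in the gas phase. I note a reaction energy of -68.6 kcal/mol in electronic energy between the separate, relaxed molecules of the two sides at ωB97X-D/def2-SVP//B3LYP-D3(BJ)/def2-SVP in the gas phase. The last entry is a reaction energy of -60.6 kcal/mol in electronic energy between the separate, relaxed molecules of the two sides at ωB97X-D/6-311+G(d,p)//B3LYP-D3(BJ)/def2-SVP in the gas phase.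

Back to the barrier, for the third question. I set each single point against the geometry's own level, in the same sequence. I begin here: in electronic energy in the gas phase, the change from B3LYP-D3(BJ)/def2-SVP to B3LYP/def2-SVP//B3LYP-D3(BJ)/def2-SVP raises the barrier, counted from the separated molecules, by 8.7 kcal/mol. Then, in electronic energy in the gas phase, the change from B3LYP-D3(BJ)/def2-SVP to PBE0-D3(BJ)/def2-SVP//B3LYP-D3(BJ)/def2-SVP moves the barrier, counted from the separated molecules, by 0.3 kcal/mol, which counts as about the same. I go on: in electronic energy in the gas phase, the change from B3LYP-D3(BJ)/def2-SVP to M06-2X/6-311+G(d,p)//B3LYP-D3(BJ)/def2-SVP raises the barrier, counted from the separated molecules, by 4.2 kcal/mol. The next entry is this one: in electronic energy in the gas phase, the change from B3LYP-D3(BJ)/def2-SVP to ωB97X-D/def2-SVP//B3LYP-D3(BJ)/def2-SVP raises the barrier, counted from the separated molecules, by 3.9 kcal/mol. And to close the list, in electronic energy in the gas phase, the change from B3LYP-D3(BJ)/def2-SVP to ωB97X-D/6-311+G(d,p)//B3LYP-D3(BJ)/def2-SVP raises the barrier, counted from the separated molecules, by 7.1 kcal/mol.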